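Two bonds change in this step, and the drawing names them: `C1[C@H]([C@]1(C(NS(=O)(C1CC1)=O)=O)NC(=O)[C@H](c1ccccc1)n1c([c:6]([Cl:9])nc(c1=O)N)C)C=C.C[NH:8]C>>N([C@]1(C(NS(=O)(C2CC2)=O)=O)C[C@H]1C=C)C([C@H](c1ccccc1)n1c(c(N)n[c:6](c1C)[NH+:8](C)C)=O)=O.[Cl-:9]`. C6-N8 forms and C6-Cl9 breaks.

C6 sits in a six-membered ring that holds two nitrogen atoms. One neighbour of C6 is a ring nitrogen, and the other is a ring carbon that bears a methyl group. N8 of the dimethylamine carries two methyl groups and one hydrogen. In the product, N8 keeps that hydrogen and bears a positive formal charge, and the chlorine stands alone with a negative charge. The step is an attack of a neutral amine at a heteroaryl carbon that bears chlorine.

The drawing holds no energy. How high is the saddle point between the two sides? In which kind of energy is that height given, and from which zero is it counted?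

Any number needs a convention: the scale is gas-phase electronic energy, from the separated molecules, where nothing else is named. Both energies and geometries are those of OrbMol v2 (a neural network potential). On that footing, the saddle point of this step carries a 36.3 kcal/mol barrier above the isolated molecules, in electronic energy. The path started from a single initial conformer.

What happens to that height when the kind of energy changes? The next kind here is free energy, with low modes treated after Grimme. That treatment counts each vibration as something between an oscillator and a free rotor, the softer the vibration, the closer to the rotor. The same saddle point then shows a 50.7 kcal/mol barrier above the isolated molecules, in free energy (low modes after Grimme, 1 atm and 298 K). In free energy, the barrier from the separated molecules is 14.4 kcal/mol higher than in electronic energy.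

From where is the barrier counted? Two molecules meet in this step, and the separated pair is one possible zero. The other zero gives a 45.0 kcal/mol barrier above the two partners' complex, in electronic energy. The electronic barrier is 8.7 kcal/mol higher from the complex of the two partners than from the separate molecules. In free energy, the other zero gives a 45.7 kcal/mol barrier above the two partners' complex, in free energy.

Where does the step lead? This step has a reaction energy that comes to 11.1 kcal/mol from start to end of the path, the products lying together as an ion pair (the zero here is the complex, not the separated molecules), in electronic energy. The potential imitates ωB97M-V in def2-TZVPD. The energy of the saddle point was lowered by three tenths of a kcal/mol, to agree with DFT on related steps.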